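Bonds to make and break, by label, in `CCC(=O)c1ccc(/[C:9]([N:8]=[N+:3]=[N-:4])=[N:6]\C)cc1>>CCC(=O)c1ccc(-[c:9]2[n:8][n:3][n:4][n:6]2C)cc1`: N6-N4 is the new bond, the one bond of the step that forms from nothing. No bond between the labelled atoms breaks outright. C9-N8 gains double-bond character. N6-C9 and N8-N3 are drawn as double bonds in the reactant and end as ring bonds of the product. N3-N4 is present on both sides and also ends as a ring bond, so I keep it on my list even though it stays a link between the same two nitrogens.

As drawn, from left to right, this step is an azide-tetrazole ring closure.

Now the reactant, atom by atom. C9 is the central carbon. It carries three things: a benzene ring, the azide group through N8, and the double bond to N6. The azide is a chain of three nitrogens, N8, N3 and N4, drawn with a formal positive charge on N3 and a formal negative charge on the terminal N4. N6 is the other nitrogen on C9, and it carries a methyl group. So the two ends that have to meet are the terminal azide nitrogen N4, which has no substituent, and the methyl-bearing N6.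

The product is a tetrazole: a five-membered ring of one carbon and four nitrogens, with no charges drawn. Going round it, the order is C9, N8, N3, N4, N6 and back to C9. The methyl group stays on N6, now a ring nitrogen, and the benzene ring stays on C9, now the ring carbon. That puts the methyl group and the benzene ring on neighbouring ring atoms.

The other substituent is a ketone. Its carbonyl carbon sits on the benzene ring, opposite the position that bears C9, and it carries an ethyl group on its other side. The ketone takes part in none of the listed bond changes, and it is drawn the same on both sides. No atom enters or leaves, so reactant and product are isomers, and one molecule does everything here.

How far a bond has come means the share that it has made of its change in Wiberg bond order between the path's two ends; energies are electronic, at B3LYP-D3(BJ)/def2-SVP, in the gas phase, counted from the minimum at the reactant end of the path. This step's barrier is 13.1 kcal/mol and its reaction energy -18.2 kcal/mol. The saddle point has N6-N4 at 2.20 Å (bond order 0.32). The forming bond has come 23% of its way at the saddle point; the 382 steps of its class computed alike show a median of 36%, eight of ten between 23% and 39%: this step lies at the lower edge of that span, within a point of its end. Of these steps the half with a reaction energy of +0.9 kcal/mol or under has its saddle points at a median of 25%, the other half at 38%: in this class the bonds have come less far at the saddle points of the steps with the lower reaction energies; this step is of the half with the lower reaction energies. Three classes, computed alike and ordered by their median reaction energies, each with that median and, behind it, the median of how far the bonds have come at its saddle points: a 1,3-dipolar cycloaddition of a nitrile sulfide to an alkyne, 205 steps: -75.4 kcal/mol, 18%; a [2+2] cycloaddition of a ketene with a carbonyl compound to a beta-lactone, 342 steps: -30.7 kcal/mol, 34%; this step's class, 382 steps: +0.9 kcal/mol, 36%. In this step's class the bonds have come within 13 points of the class's median in eight of ten or more of the steps: so much to allow for on a next step of the class; less far the lower that next step's reaction energy. At the more reliable ωB97M-V/def2-TZVP the median reaction energy for this step's class would be about -5 kcal/mol in place of +0.9 kcal/mol, so over half of the steps counted for it are downhill, not uphill.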